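`C=[C:2]1C[N:4](C)[C:6](=O)[O:8]1`

Take the bonds to be made and broken between N4, C2, C6 and O8 in this reaction: `C=[C:2]1C[N:4](C)[C:6](=O)[O:8]1>>C=[C:2]1C[N:4]1C.O=[C:6]=[O:8]`. The steps of one class all share one pattern of changing bonds between the same elements; in this step a carbon-nitrogen bond forms, a carbon-nitrogen bond breaks, a carbon-oxygen bond breaks and a carbon-oxygen single bond becomes a double bond; the members are steps that start from one molecule, taken from two public data sets and computed anew. Of a structure only the changing bonds, and which of them have an atom in common, decide on membership; 10 non-hydrogen atoms is the largest member's size.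

What are you looking at on the left? The reactant, `C=[C:2]1C[N:4](C)[C:6](=O)[O:8]1`, is a cyclic carbamate, a five-membered ring of C2, O8, C6, N4 and one methylene carbon. What do those atoms carry? C2 has a double bond out of the ring to a terminal methylene group, and single bonds to O8 and to the ring methylene. N4 bears a methyl group and links that ring methylene to C6. C6 is the carbonyl carbon, with a double bond to an oxygen outside the ring and single bonds to N4 and O8.

And the changes? N4-C2 forms. C2-O8 breaks, and N4-C6 breaks. C6-O8 rises to a double bond. At the saddle point, N4, C2, O8 and C6 stand in a ring of four atoms.

What do you have at the end? Two molecules. The new ring, in `C=[C:2]1C[N:4]1C`, has three members: C2, N4 and the methylene carbon, with N4 bearing the methyl group and C2 its double bond to the terminal methylene. C6 ends up in carbon dioxide, `O=[C:6]=[O:8]`, with double bonds to O8 and to the former carbonyl oxygen.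

On geometries from B3LYP-D3(BJ)/def2-SVP throughout: electronic energies in the gas phase, with barriers from the minimum at the reactant end of the path. This step's barrier reads 82.1 kcal/mol at M06-2X/def2-TZVP and 80.6 kcal/mol at ωB97M-V/def2-TZVP, a move by -1.5 kcal/mol. For that change the class's median is -2.5 kcal/mol over 128 steps computed alike; eight of ten lie between -3.8 kcal/mol and -1.5 kcal/mol; this step lies at the upper edge of that span. Take the barrier at M06-2X/def2-TZVP of a next step computed alike and add the median of its class; the barrier at ωB97M-V/def2-TZVP should lie within 1.3 kcal/mol of that: the sum lay that near in eight of ten or more of the steps counted. If nothing is added, this step's barrier at M06-2X/def2-TZVP is 1.5 kcal/mol off the one at ωB97M-V/def2-TZVP; the class's median added gives a sum of 79.6 kcal/mol, 1.0 kcal/mol away: within the allowance. This step belongs to the 128 steps counted.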